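Read the groups off the drawing first: `C(CC[CH2:6][Br:5])[N:1](CC(=C1CCN(c2c(cc3c(c2OC)n(cc(C(=O)O)c3=O)C2CC2)F)CC1)Cl)C>>C1(=C(Cl)C[N+:1]2(C)[CH2:6]CCC2)CCN(CC1)c1c(c2n(cc(c(=O)c2cc1F)C(=O)O)C1CC1)OC.[Br-:5]`. N1 carries a methyl group, a methylene group joined to the chlorine-bearing alkene carbon, and a chain of four carbons. C6 is the terminal carbon of that chain and bears Br5. The change drawn is a ring closure in which an amine expels bromide from its own chain. Which bonds have to change? N1-C6 forms and C6-Br5 breaks. The product as drawn is a cation with a five-membered ring, and bromide stands beside it.

What can be argued before any number is known? From these structures the forecaster reasoned that a neutral molecule must turn into a cation and an anion, with only their mutual attraction to offset that cost. The forecaster expected the tether to bend N1, C6 and Br5 away from a straight line at some cost. The forecaster judged the amine a fairly good nucleophile and bromide a good leaving group. The forecaster concluded with one figure for the barrier. The forecaster argued that the transition state should be late because the product ions are poorly stabilised. The forecaster expected C6-Br5 to be greatly stretched there and N1-C6 to be fairly advanced.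

Any stretch needs a reference length, and the computed structure shows C6-Br5 at 1.95 Å at the path's start. How far apart are the reacting atoms at the saddle point? The calculation finds 2.05 Å for N1-C6 and 2.49 Å for C6-Br5 at the transition state. For the forming bond, the forecast of 2.05 Å for N1-C6 came out right to the printed digit. The guess of 2.55 Å for C6-Br5 turned out 0.06 Å too long. The new ring bond needs a reference too, and the computed structure shows N1-C6 at 1.53 Å at the end of the path.

Lengths are only one measure. GFN2-xTB supplied the Wiberg bond orders. What do the two bonds look like on that measure? The analysis assigns a bond order of 0.32 for N1-C6 in the transition structure beside a bond order of 0.55 for C6-Br5.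

How high is the barrier? The scale is gas-phase electronic energy, from the starting minimum, unless said otherwise. The neural network potential OrbMol v2 provided the coordinates and energies. The climb comes out as a barrier of 24.5 kcal/mol. The blind forecast of 24.0 kcal/mol for the barrier ended up 0.5 kcal/mol too low. Where does the step end? The balance of the step is a reaction energy of 3.2 kcal/mol, from one end of the path to the other, with the products together as an ion pair. The barrier is that of one starting conformer. The potential stands in for ωB97M-V in def2-TZVPD. The uphill reaction energy belongs to the gas phase. A polar solvent stabilises the ammonium and bromide ions, and there such a ring closure runs downhill.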